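The structure is `c1c[cH:2][c:6](-[c:3]2[c:4]([OH:8])ccc[cH:1]2)[c:9]([OH:7])c1-c1cc2cc(/C(=N\C(=O)OCC(Cl)(Cl)Cl)N)ccc2[nH]1`. Read from its aliphatic end, a trichloroethyl group is attached through oxygen to a carbonyl carbon, and this carbamate unit continues through a nitrogen that is doubly bonded to an amidine carbon. That amidine carbon also carries an amino group and sits on the benzene ring of an indole. The ring nitrogen of the indole bears a hydrogen, and the carbon beside that nitrogen holds a further benzene ring. This ring contains C9, C6 and C2, and from C6 a single bond leads to C3 of a terminal benzene ring, which also contains C1 and C4. The source of the coordinates and energies is OrbMol v2, which is a neural network potential. No bond forms or breaks along the path, and the start and the end are drawn alike. The moving part is C3-C6, the link between the terminal ring and the ring that carries the indole. The motion is a rotation about the bond linking two aromatic rings, by way of the flat form. Around C3-C6, C4 bears a hydroxy group, C1 bears a hydrogen, C9 bears a hydroxy group and C2 bears a hydrogen. Which ring atoms meet as the terminal ring goes through? In the flat form C4 lines up with C2, and C1 with C9. How far do the rings stand from one another along the path? At the start the twist of one ring against the other is about 55°, at the transition state 0°, at the end about 55°. At the saddle point the torsion angle C4-C3-C6-C9 comes to 180°. How near do the atoms on the two ring edges come? Where C4 passes C2, the nearest approach is O8···H2 at 1.94 Å, and at the saddle point, where C1 meets C9, H1···O7 is down to 1.95 Å. Do the link and the angle beside it respond to this meeting? C3-C6 reads 1.51 Å at the saddle, against 1.49 Å at the start and 1.49 Å at the end. The angle C1-C3-C6 reads 122° at the saddle point, against 121° at the start and 121° at the end. The potential imitates ωB97M-V/def2-TZVPD. What does the passage cost? The zero is the starting minimum, with gas-phase electronic energy. The path crosses an 8.2 kcal/mol barrier. The path began from one starting conformer. How do the two ends of the path compare? The end lies at 0.1 kcal/mol against the start, which counts as level. Does the other sense of passage belong to this path? The passage with C4 facing C9 was not computed.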